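Let us take this case together, and let us start with nothing but the drawings. One partner is `CN=[N+]=[N-]`, written with labels as `C[N:1]=[N+:5]=[N-:4]`. You see three nitrogens in a row. N1 carries a methyl group, N5 in the middle carries the formal positive charge, and N4 at the open end carries the formal negative charge. The other partner is `C=C=C=N`, with labels `C=[C:9]=[C:7]=N`. Here you see a chain of cumulated double bonds. C9 has a methylene end as its outer neighbour, and C7 is doubly bonded to a nitrogen that bears one hydrogen.

What has to happen to reach the product `[H]/N=[C:7]1/[C:9](=C)[N:4]=[N:5][N:1]1C`? Two new bonds: C9-N4 forms, and N1-C7 forms. Count the atoms that these two bonds tie up: N1, N5, N4, C9 and C7. So a ring of five atoms closes. In the drawn product the methylene end still hangs from C9 by a double bond outside the ring, and the nitrogen with its hydrogen still hangs from C7 by a double bond outside the ring. Inside the ring, C7-C9 drops to a single bond, and N1-N5 drops to a single bond as well.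

That leaves you with three questions. How high is the barrier? Where along the path does the transition state lie? And do the two new bonds change together or one after the other?

Two conventions are needed for the walk. On energies, unless something else is named, an energy here is an electronic energy at B3LYP-D3(BJ)/def2-SVP in the gas phase, and a barrier is counted from the complex of the two partners. On the bonds, bond orders are Wiberg bond orders in the IAO basis and charges are IAO charges.

Now walk along the path from the reactant end. Where is the top? The calculation says that the transition state comes at 24% of the stretch of the path in which the bonds change. Keep your eye on the two gaps that must close, the one between C9 and N4 and the one between N1 and C7. According to the calculation, 24% into the stretch of the path in which the bonds change, the electronic energy at B3LYP-D3(BJ)/def2-SVP in the gas phase stands at 21.0 kcal/mol above the complex of the two partners; C9-N4 is 2.03 Å long (bond order 0.36), N1-C7 is 2.51 Å long (0.16).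

How high is that, stated as a barrier? The calculation gives a barrier in electronic energy above the complex of the two partners at B3LYP-D3(BJ)/def2-SVP in the gas phase that comes to 21.0 kcal/mol. On the same geometries a second treatment yields a barrier in electronic energy above the complex of the two partners at ωB97M-V/def2-TZVP//B3LYP-D3(BJ)/def2-SVP in the gas phase that comes to 25.3 kcal/mol.

Move on past the top toward the product end. Look again at the same two contacts, and read the energy alongside them. In the calculation, 73% into the stretch of the path in which the bonds change, the electronic energy at B3LYP-D3(BJ)/def2-SVP in the gas phase stands at -13.5 kcal/mol above the complex of the two partners; C9-N4 is 1.42 Å long (bond order 1.09), N1-C7 is 1.96 Å long (0.61).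

One question is still open: what is the sequence of the two bonds? The calculation finds that along the path C9-N4 changes before N1-C7.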